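Let us put the whole thing on the board: `C[CH:6]=[CH2:7].CC(C)(O)[C:4]#[CH:2]>>C[C:6]#[CH:7].CC(C)(O)[CH:4]=[CH2:2]`. On the left, C6 carries a methyl group and H6, and its neighbour C7 is the terminal carbon of the double bond, with H7 as one of its two hydrogens. In the other molecule, C4 carries a carbon bearing two methyl groups and a hydroxyl group, and C2 at the far end of the triple bond carries one hydrogen. These groups stay where they are on both sides of the arrow.

Now we compare the two sides. H6 has moved from C6 to C4, and H7 has moved from C7 to C2. So C6-H6 breaks, C7-H7 breaks, C4-H6 forms and C2-H7 forms. The double bond between C6 and C7 is drawn triple on the right, and the triple bond between C4 and C2 is drawn double. Two bonds form and two break, and if we walk round C6, H6, C4, C2, H7 and C7 we count a ring of six atoms.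

What should such a step look like? A forecaster working from the structures alone would picture one cyclic passage with no intermediate. The forecaster reasoned that one alkene and one alkyne are consumed and one of each is made, so the step should be close to neutral. A transition state midway between the two ends should go with that. The forecaster thought that two strong vinylic carbon-hydrogen bonds break at once and that the acceptor carbons must bend out of linearity, and it judged the barrier from those two costs. The forecaster expected C7-H7 to run ahead of C6-H6 in the passage. It reasoned that C2 is the most accessible acceptor and that H6 must reach C4 next to the tertiary alcohol group.

With that on the board, we turn to the calculation. What follows is electronic energy at B3LYP-D3(BJ)/def2-SVP in the gas phase wherever nothing else is named, with each barrier counted from the complex of the two partners. The bond orders are of Wiberg's kind, in the IAO basis. We take the overall shape of the path to begin with. The blind forecast that the path would run in one stage holds: the path runs in one stage.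

Our attention goes to the four carbon-hydrogen contacts, the two that are lost and the two that are new. What do they look like at the opening point of the stretch? At 2% of the stretch of the path in which the bonds change the electronic energy at B3LYP-D3(BJ)/def2-SVP in the gas phase is 22.9 kcal/mol above the complex of the two partners, with C4-H6 at 1.76 Å (bond order 0.07), C2-H7 at 2.01 Å (0.04), C6-H6 at 1.11 Å (0.86), C7-H7 at 1.11 Å (0.91).

Next we go to the top of the climb. Where does the transition state lie? The transition state comes at 50% of the stretch of the path in which the bonds change. The blind forecast that the transition state would be central holds: judged by how far the bond changes have come, the transition state is central. And how high is the top? The climb comes out as a barrier in electronic energy above the complex of the two partners at B3LYP-D3(BJ)/def2-SVP in the gas phase that comes to 50.8 kcal/mol. Beside it we set a barrier in electronic energy above the complex of the two partners at ωB97M-V/def2-TZVP//B3LYP-D3(BJ)/def2-SVP in the gas phase that comes to 57.8 kcal/mol. On the height itself, the blind forecast of 55.0 kcal/mol for the barrier in electronic energy above the complex of the two partners at B3LYP-D3(BJ)/def2-SVP in the gas phase came out 4.2 kcal/mol too high.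

Then there is the matter of sequence. The blind forecast that C7-H7 would change before C6-H6 along the path does not hold: along the path C6-H6 and C7-H7 change together. Where in the stretch does each of the two breaking bonds reach its midpoint? C6-H6 reaches half of its change at 49% of the stretch of the path in which the bonds change, and C7-H7 reaches half of its change at 50% of that stretch. At the transition state, C6-H6 and C7-H7 are about equally far along. What of the two bonds that form on the alkyne side? C4-H6 reaches half of its change at 49% of the stretch of the path in which the bonds change, and C2-H7 reaches half of its change at 51% of that stretch. At the transition state, C4-H6 and C2-H7 are about equally far along. For H6 itself, at the transition state, C6-H6 and C4-H6 are about equally far along. For H7, at the transition state, C7-H7 and C2-H7 are about equally far along.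

What do the four contacts look like on the far side of the saddle point? At 97% of the stretch of the path in which the bonds change the electronic energy at B3LYP-D3(BJ)/def2-SVP in the gas phase is 20.7 kcal/mol above the complex of the two partners, with C4-H6 at 1.10 Å (bond order 0.87), C2-H7 at 1.10 Å (0.91), C6-H6 at 1.78 Å (0.06), C7-H7 at 2.00 Å (0.04). The point at 97% of that stretch is not the path's end: its energy stands 24.2 kcal/mol above the minimum at the product end of the path. The step has a reaction energy in electronic energy between the minima at the two ends of the path at B3LYP-D3(BJ)/def2-SVP in the gas phase that comes to -3.5 kcal/mol.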